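In the six-membered ring of `C[c:4]1[n:7][n:8][cH:11][n:5][n:6]1`, C4 carries a methyl group and C11 carries a hydrogen, and each of these carbons has two ring nitrogens beside it: N6 and N7 at C4, N5 and N8 at C11. In `COC(=O)O[CH:2]=[CH2:10]`, C2 carries the oxygen of the carbonate group, and C10 is the methylene end of the alkene. Written out, the step is `C[c:4]1[n:7][n:8][cH:11][n:5][n:6]1.COC(=O)O[CH:2]=[CH2:10]>>COC(=O)O[C@@H:2]1[C@@:4]2(C)[N:7]=[N:8][C@H:11]([N:5]=[N:6]2)[CH2:10]1`. As drawn, from left to right, this step is a Diels-Alder reaction of an azine with an alkene. As drawn, C4-C2 and C11-C10 form, and C2-C10 drops to a single bond. N7-N8 and N6-N5 rise to double bonds, and C4-N6, C4-N7, N5-C11 and N8-C11 drop to single bonds. In the product, C4 and C11 are joined by three two-atom bridges: N7-N8, N6-N5 and C2-C10.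

The forecaster reasoned that the four ring nitrogens would pull density away from C4 and C11. The oxygen on C2 should make the alkene electron-rich, but the carbonyl on that oxygen should dilute its donation. The methyl group and the diluted donation should both add to the barrier. For the energy of the whole step, the forecaster reasoned that trading two pi bonds for two carbon-carbon sigma bonds would be strongly favorable. The loss of the ring's stabilisation should work against this, and the bicyclic product with its two azo groups should cost energy as well. The balance should be clearly exothermic, but these costs should limit it.

For the numbers, what follows is electronic energy at ωB97M-V/def2-TZVP on geometries from B3LYP-D3(BJ)/def2-SVP in the gas phase wherever nothing else is named, with each barrier counted from the separated molecules. How high is the saddle point above the two molecules? The calculation finds a barrier in electronic energy above the separated molecules at ωB97M-V/def2-TZVP//B3LYP-D3(BJ)/def2-SVP in the gas phase that comes to 18.5 kcal/mol. The blind forecast of 21.0 kcal/mol for the barrier in electronic energy above the separated molecules at ωB97M-V/def2-TZVP//B3LYP-D3(BJ)/def2-SVP in the gas phase lies 2.5 kcal/mol over the calculated value.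

The same saddle point carries a second number. Beside the first, the step has a barrier in electronic energy above the complex of the two partners at ωB97M-V/def2-TZVP//B3LYP-D3(BJ)/def2-SVP in the gas phase that comes to 21.9 kcal/mol.

The choice of level is a separate matter, with the saddle point and the minima kept fixed. The barrier in electronic energy above the separated molecules in the gas phase, always with the saddle point and the minima on both sides as optimised at B3LYP-D3(BJ)/def2-SVP, comes to 12.8 kcal/mol at B3LYP-D3(BJ)/def2-SVP, 14.9 kcal/mol at M06-2X/6-311+G(d,p), 18.1 kcal/mol at ωB97X-D/6-311+G(d,p), 20.9 kcal/mol at ωB97X-D/def2-TZVP and 18.5 kcal/mol at ωB97M-V/def2-TZVP. For the first of the single-point levels, in electronic energy in the gas phase, the change from B3LYP-D3(BJ)/def2-SVP to M06-2X/6-311+G(d,p)//B3LYP-D3(BJ)/def2-SVP raises the barrier, counted from the separated molecules, by 2.1 kcal/mol. For the second, in electronic energy in the gas phase, the change from B3LYP-D3(BJ)/def2-SVP to ωB97X-D/6-311+G(d,p)//B3LYP-D3(BJ)/def2-SVP raises the barrier, counted from the separated molecules, by 5.3 kcal/mol. For the third, in electronic energy in the gas phase, the change from B3LYP-D3(BJ)/def2-SVP to ωB97X-D/def2-TZVP//B3LYP-D3(BJ)/def2-SVP raises the barrier, counted from the separated molecules, by 8.1 kcal/mol.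

Where does the step lead? The path ends with a reaction energy in electronic energy between the minima at the two ends of the path at ωB97M-V/def2-TZVP//B3LYP-D3(BJ)/def2-SVP in the gas phase that comes to -16.2 kcal/mol. The same path has a reaction energy in electronic energy between the minima at the two ends of the path at B3LYP-D3(BJ)/def2-SVP in the gas phase that comes to -10.3 kcal/mol. The step has a reaction energy in electronic energy between the separate, relaxed molecules of the two sides at ωB97M-V/def2-TZVP//B3LYP-D3(BJ)/def2-SVP in the gas phase that comes to -24.6 kcal/mol. The blind forecast of -26.0 kcal/mol for the reaction energy in electronic energy between the separate, relaxed molecules of the two sides at ωB97M-V/def2-TZVP//B3LYP-D3(BJ)/def2-SVP in the gas phase lies 1.4 kcal/mol under the calculated value and counts as a hit.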